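In `N#Cc1ccc([C:5]2=[CH:2][CH:3]=[CH:8][C@@H:1]2[SiH3:7])cc1>>N#Cc1ccc([C@@:5]2([SiH3:7])[CH:2]=[CH:3][CH:8]=[CH:1]2)cc1`, C1 of the five-membered ring carries a silyl group and one hydrogen, and its neighbour C5 carries a benzene ring with a cyano group at the para position. The step drawn here, read from left to right, is a [1,5]-sigmatropic shift of a silyl group around a cyclopentadiene ring.

The reactant `N#Cc1ccc([C:5]2=[CH:2][CH:3]=[CH:8][C@@H:1]2[SiH3:7])cc1` is a cyclopentadiene with its two substituents on adjacent ring carbons. C1 is the one saturated carbon of the ring, and it is bonded to the silicon atom Si7, which carries three hydrogens. C5 has no hydrogen: its three bonds go to C1, to C2 and to the benzene ring, and one of them, C5-C2, is a double bond. The other three ring carbons, C2, C3 and C8, each bear one hydrogen and no other group. The second double bond of the ring is C3-C8, and the single bond C2-C3 joins the two double bonds. The cyano group is attached to the benzene ring and to no atom of the five-membered ring.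

One bond forms and one breaks: Si7-C5 forms and Si7-C1 breaks. The ring's double bonds change places in the same step. C5-C2 drops to a single bond, C3-C8 drops to a single bond, C2-C3 rises to a double bond and C1-C8 rises to a double bond. The five-membered ring stays whole, and the benzene ring stays on C5.

In the product `N#Cc1ccc([C:5]2([SiH3:7])[CH:2]=[CH:3][CH:8]=[CH:1]2)cc1`, C5 is the saturated ring carbon and bears both the silyl group and the benzene ring, while C1 bears one hydrogen and no other group.

Geometries from B3LYP-D3(BJ)/def2-SVP; on them electronic energies in the gas phase, barriers from the reactant at its lowest located minimum.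

This step's barrier is 18.1 kcal/mol at B3LYP/def2-SVP and 17.4 kcal/mol at B3LYP-D3(BJ)/def2-SVP: it moves by -0.7 kcal/mol.

The class's own record, 212 steps computed alike: a median move of -0.4 kcal/mol, eight of ten from -1.1 kcal/mol to +0.4 kcal/mol: this step lies inside that span.

Between B3LYP/def2-SVP and B3LYP-D3(BJ)/def2-SVP the class's median move is small, -0.4 kcal/mol: on a next step of this class computed alike it is the allowance that counts: 0.8 kcal/mol around the barrier at B3LYP/def2-SVP with the median added, as in eight of ten or more of these steps.

This step's own sum, 17.7 kcal/mol, misses its barrier at B3LYP-D3(BJ)/def2-SVP by 0.3 kcal/mol: within the allowance.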